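A forecaster sat down with the drawn structures and the list of bonds that change, and with no number from the calculation. The drawing was `c1(ccccc1)S(c1ccc(s1)[C@H:2]([O:5][C:3](C)=[O:9])[C@@H:4]1[C@H](CC(=O)N1C)c1ccccc1OC)(=O)=O>>c1([C@H]2CC(N(C)/[C:4]2=[CH:2]/c2ccc(S(=O)(=O)c3ccccc3)s2)=O)c(OC)cccc1.[C:3](C)([OH:9])=[O:5]`. In kind, the step is a loss of acetic acid from an acetate.

In the reactant, C4 is a ring carbon of a five-membered lactam, bonded to the ring nitrogen and carrying H4. C2 sits on C4 and bears the acetate oxygen O5 and a thiophene ring with a phenylsulfonyl group on it. The acetate carbon C3 carries O5 and the carbonyl oxygen O9. In the products, C2 and C4 share a double bond, and the former H4 sits on O9 in acetic acid, where C3-O5 has become a double bond and C3-O9 a single bond.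

The forecaster reasoned that O9 would reach back for H4 and that C2-O5 would break in the same act. It argued that C2 should pick up some cationic character. The forecaster expected the thiophene ring to support that charge and to conjugate with the new alkene, which should lower the barrier. It expected the phenylsulfonyl group to withdraw electrons and take back part of this gain. The forecaster thought the new double bond would add stabilisation as an enamide conjugated with both the nitrogen and the thiophene. It guessed that reaching the right arrangement might cost a little. The forecaster expected a small and slightly favourable free energy correction. From all this the forecaster guessed one figure for the barrier.

The forecaster pictured the proton roughly in mid-flight at the saddle point. It reasoned that carbon-oxygen cleavage should run ahead and that the acetate oxygen should be a strong base there. The forecaster concluded that the proton transfer would be well developed and guessed a length for each of the two bonds to H4.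

Now the calculation. The neural network potential OrbMol v2 provided both energies and geometries. The potential aims to copy ωB97M-V in def2-TZVPD. The electronic energies were corrected by a small network trained on related steps at the potential's target DFT level. Barriers count from the starting minimum, in gas-phase free energy (1 atm, 298 K, low modes after Grimme).

How high is the climb? For the step as drawn, the calculation returns a barrier that comes to 45.4 kcal/mol. The blind guess of 38.0 kcal/mol for the barrier ended up 7.4 kcal/mol too low. Across the whole step the computation yields an energy change of -6.5 kcal/mol from one end of the path to the other, with the products still together as one complex. One initial conformer lies behind the barrier.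

Next come the bonds themselves. The bond orders are Wiberg values, by GFN2-xTB. The acetate is attached through C2-O5 at 1.45 Å in the path's first minimum. Then comes C2-O5 at 2.21 Å at the saddle, and the bond orders give C2-O5 with a bond order of 0.16. Inside the acetate unit the bond orders show C3-O9 with a bond order of 1.40 and O5-C3 with a bond order of 1.52. The two alkene carbons show C4-C2 with a bond order of 1.28. H4 stands between C4-H4 with a bond order of 0.51 and O9-H4 with a bond order of 0.29.

The lengths around H4 come next, with the bond to carbon given by C4-H4 at 1.09 Å at the path's start. Against that stands C4-H4 at 1.26 Å at the transition state. The forecast of 1.29 Å for C4-H4 was 0.03 Å too long. Acetic acid carries O9-H4 of length 0.97 Å at the end of the path. Beside it stands O9-H4 at 1.42 Å at the transition state. The guess of 1.32 Å for O9-H4 proved 0.10 Å too short. The thermal terms stem from the uncorrected potential.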